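What happens to this sulfur compound, bond by bond, and how high is its barrier?

Good question; begin with the drawing: `C[C:1](=[CH2:2])[CH2:3][S@:5](C)=[N:9]C(=O)c1ccco1>>C[C:1]([CH2:2][N:9](C(=O)c1ccco1)[S:5]C)=[CH2:3]`. On the left, S5 carries a methyl group and a double bond to N9. N9 carries a carbonyl group, and that carbonyl is joined to a furan ring. The third partner of S5 is the methylene carbon C3. C3 is joined to C1, C1 carries a methyl group, and C1 is double-bonded to the terminal methylene carbon C2. On the right, N9 carries the same carbonyl group, a single bond to S5 and a new bond to C2. S5 still carries its methyl group. C2 is now a methylene between C1 and N9, and C3 is the terminal carbon of the double bond to C1. In the drawing, C2-N9 forms and C3-S5 breaks. C1-C3 rises to a double bond, and C2-C1 drops to a single bond.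

As drawn, from left to right, this step is a [2,3] rearrangement of an allyl sulfilimine to an N-allyl sulfenamide.

The forecaster pictured C2, C1, C3, S5 and N9 reorganising in one single event with one saddle point. It reasoned that no intermediate could form. The forecaster expected a clearly exothermic step to have an early transition state with C2-N9 still long. It reasoned that C3-S5 would stretch cheaply at a large soft sulfur. It reasoned that the acyl group on N9 would weaken the nitrogen as a nucleophile and that C2-N9 would lag. It concluded that C3-S5 cleavage would lead. It thought that the methyl group on C1 would stabilise the developing allylic character and keep the barrier down.

Now to the calculation: unless the sentence names something else, read every energy as electronic energy at B3LYP-D3(BJ)/def2-SVP in the gas phase and every barrier as measured from the minimum at the reactant end of the path. Also, by bond order is meant the Wiberg bond order in the IAO basis, by charge the IAO charge.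

Watch C2-N9 and C3-S5 along the path: at 1% of the stretch of the path in which the bonds change, the electronic energy at B3LYP-D3(BJ)/def2-SVP in the gas phase is 3.6 kcal/mol above the minimum at the reactant end of the path, with C2-N9 at 2.93 Å (bond order 0.02), C3-S5 at 1.95 Å (0.78).

Where does the transition state lie? The transition state comes at 54% of the stretch of the path in which the bonds change. The same two bonds again: at 54% of the stretch of the path in which the bonds change, the electronic energy at B3LYP-D3(BJ)/def2-SVP in the gas phase is 11.5 kcal/mol above the minimum at the reactant end of the path, with C2-N9 at 2.30 Å (bond order 0.27), C3-S5 at 2.51 Å (0.33). As for the place of this saddle point, the blind forecast that the transition state would be early does not hold: at the transition state the two forming and breaking bonds stand, on average, at 44% of their change in bond order; under 40% counts as early and over 60% as late, so it is central; the per cent of the stretch measures something else, the place on the way.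

Do the two bonds change together or one after the other? The blind forecast that C3-S5 would change before C2-N9 along the path holds: along the path C3-S5 changes before C2-N9. In the calculation, C3-S5 is half changed at 44% of the stretch of the path in which the bonds change, and C2-N9 is half changed at 70% of that stretch.

The blind forecast that the path would run in one stage holds: the path runs in one stage.

How high is the climb? One figure is a 23.6 kcal/mol barrier at ωB97M-V/def2-TZVP//B3LYP-D3(BJ)/def2-SVP in the gas phase, in electronic energy, above the minimum at the reactant end of the path. The path's own figure is an 11.5 kcal/mol barrier at B3LYP-D3(BJ)/def2-SVP in the gas phase, in electronic energy, above the minimum at the reactant end of the path. The blind forecast of 22.0 kcal/mol for the barrier in electronic energy above the minimum at the reactant end of the path at B3LYP-D3(BJ)/def2-SVP in the gas phase was 10.5 kcal/mol too high.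

At 54% of the stretch of the path in which the bonds change, the path is not yet at its end: the energy there lies 35.9 kcal/mol above the minimum at the product end of the path. Next comes a -24.4 kcal/mol reaction energy at B3LYP-D3(BJ)/def2-SVP in the gas phase, in electronic energy, between the minima at the two ends of the path. A basis as small as def2-SVP describes oxidised sulfur poorly. B3LYP-D3(BJ)/def2-SVP puts this step's reaction energy too low: on the same geometries ωB97M-V/def2-TZVP gives -15.5 kcal/mol.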